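`C[C:3]1(C)[CH:8]=[C:1](c2ccc(Br)cc2)[CH:6]=[CH:9][S:7]1`

Two methyl groups sit on C3, a para-bromophenyl group sits on C1, and C8, C6 and C9 each carry one hydrogen atom in the step `C[C:3]1(C)[CH:8]=[C:1](c2ccc(Br)cc2)[CH:6]=[CH:9][S:7]1>>C[C:3](C)=[CH:8]/[C:1](c1ccc(Br)cc1)=[CH:6]\[CH:9]=[S:7]`. As drawn, from left to right, this step is a six-electron ring opening of a 2H-thiopyran, in which the bond from sulfur to the saturated ring carbon breaks, to an open-chain thiocarbonyl compound with a cis middle double bond. The reactant is a six-membered ring of five carbon atoms and S7, with drawn double bonds at C8-C1 and C6-C9 and a single bond at C1-C6 between them. The product has no thiopyran ring: C3 and S7 stand at the two ends of an open chain of the six former ring atoms, and this chain holds three double bonds. S7-C3 is the one bond that breaks, and no bond forms between atoms that were apart in the reactant. The remaining changes concern bonds between atoms that stay joined. C3-C8 rises to a double bond, and C8-C1 drops to a single bond. C1-C6 rises to a double bond, and C6-C9 drops to a single bond. S7-C9 rises to a double bond. S7 ends as a terminal sulfur atom, bonded to C9 alone, and the carbon-sulfur double bond stands on a carbon with one hydrogen atom. In the product the para-bromophenyl group stands on the middle double bond, C1-C6, and the two methyl groups stand on the double bond C3-C8. Geometries, harmonic frequencies and energies are all computed at B3LYP-D3(BJ)/def2-SVP in the gas phase; the two reaction energies told here are taken between the reactant and the product, each at its lowest located minimum, as the product side's energy less the reactant side's; the class is one in which one molecule becomes another; free energies are for ideal gases at 298.15 K, each species at 1 atm. This step has an electronic reaction energy of 14.5 kcal/mol; in free energy it stands at 11.7 kcal/mol: a correction of -2.8 kcal/mol. This correction is made of -0.2 kcal/mol in zero-point energy and thermal enthalpy and -2.6 kcal/mol in the entropy term. Over all 14,077 computed steps in which one molecule becomes another, whatever their class, none larger than 26 non-hydrogen atoms, the middle one of the corrections is 0.0 kcal/mol; four in five stay between -1.7 kcal/mol and +2.8 kcal/mol; for a step whose class is not counted, that gives: the electronic reaction energy as it stands, margin 2.8 kcal/mol. -2.8 kcal/mol is the median correction of 290 counted steps of this one class; four in five of them lie from -3.5 kcal/mol to -2.0 kcal/mol; this step lies inside that range. On a further step of the class the estimate of the reaction energy in free energy is its electronic reaction energy less 2.8 kcal/mol, give or take 0.8 kcal/mol, as far as that range reaches from the median; what the margin covers is the correction's spread, not the error of a reaction energy. Worked on this step, the rule by the count of molecules keeps 14.5 kcal/mol; computed: 11.7 kcal/mol; 2.8 kcal/mol apart, inside the count's margin of 2.8 kcal/mol. The class's rule on this step: 14.5 kcal/mol less 2.8 kcal/mol gives 11.7 kcal/mol, which is the computed value to the tenth; the nearer estimate is the class's.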